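Which bonds have to be made and broken between the labelled atoms of `CC[N+:3](=[CH2:6])[O-:8].N#CC[N:1]=[CH2:2]>>CC[N:3]1[CH2:6][CH2:2][N:1](CC#N)[O:8]1`, and what does the calculation give for the barrier of this step?

The step drawn here, read from left to right, is a 1,3-dipolar cycloaddition of a nitrone to an imine. This way round is one of two ways in which these two partners could add; calculation alone does not settle which way such partners take in an experiment.

The bonds to be made are C6-C2 and O8-N1, and no bond is broken outright. C6-N3 drops to a single bond, and C2-N1 drops to a single bond. In the nitrone, N3 carries a formal positive charge and an ethyl group, O8 carries a formal negative charge, and C6 is a methylene end doubly bonded to N3. The imine has a methylene end of its own at C2, doubly bonded to N1, and N1 carries the cyanomethyl group. The product has no formal charges. Its saturated ring has five atoms, in the order N3, C6, C2, N1, O8, with O8 bonded to both nitrogens. N3 keeps its ethyl group there, and N1 its cyanomethyl group. The transition state taken here is exo.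

Every structure stays as optimised in the gas phase; a solvent model changes the energy alone; as its zero a barrier has the separated molecules; the level is B3LYP-D3(BJ)/def2-SVP throughout, and the kind of energy is electronic. This step's barrier is 9.0 kcal/mol in the gas phase and 10.6 kcal/mol in a conductor-like polarizable continuum model of toluene, and the shift is +1.6 kcal/mol. Looking at all 63 counted steps of this class, the median shift of the barrier is +1.9 kcal/mol; eight of ten lie between +1.2 kcal/mol and +2.5 kcal/mol; this step does not belong to those counted and lies within that span; like most steps that carry a note of their own, this step was left out of the count. When a further step of the class is taken up, the barrier in the gas phase plus 1.9 kcal/mol serves as the estimate of the one in the conductor-like model of toluene; that estimate has a margin of 0.7 kcal/mol, the farthest that the span runs from its median; that margin is on the change of medium alone. For the step at hand, 9.0 kcal/mol plus 1.9 kcal/mol gives 10.9 kcal/mol; computed in the conductor-like model of toluene, the barrier is 10.6 kcal/mol, a distance of 0.3 kcal/mol, inside the margin; with nothing added the gap would be 1.6 kcal/mol.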